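`COc1cccc([S@@:4](=[O:5])[S:6][CH:2](C)C)c1>>COc1cccc([S:4][OH:5])c1.C[C:2](C)=[S:6]`

`C[CH:2](C)[S:6][S@@:4](c1ccccc1Cl)=[O:5]>>C[C:2](C)=[S:6].Clc1ccccc1[S:4][OH:5]`

Each of the two reactions drawn here, read from left to right, is a syn elimination of a thiosulfinate over five centres, giving a thiocarbonyl compound and a sulfenic acid.

The 3-methoxyphenyl member and the 2-chlorophenyl member share one working end. In each, S4 carries O5 by a double bond and is joined by a single bond to S6, and S6 carries an isopropyl group whose central carbon, C2, holds H2 and two methyl groups. The bond changes are the same for both. H2-O5 forms, while H2-C2 and S6-S4 break. C2-S6 rises to a double bond, and S4-O5 drops to a single bond. The one thing changed is the aryl group on S4, an atom that loses a bond. In the 3-methoxyphenyl member it is a benzene ring with a methoxy group, and one ring carbon stands between the carbon that holds the methoxy group and the carbon bonded to S4. In the 2-chlorophenyl member it is a benzene ring with a chlorine atom on the ring carbon right next to the one bonded to S4. Both reactions give the same thiocarbonyl compound, with C2 doubly bonded to S6 and still holding its two methyl groups. The other product is a sulfenic acid, in which S4 keeps its aryl group and is joined to O5, which now carries the former H2.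

Two barriers that lie 1.0 kcal/mol or less apart count as too close to call; every barrier below is an electronic energy at B3LYP-D3(BJ)/def2-SVP; the geometries come from the gas phase for both media; either member's barrier starts from the reactant at its lowest located minimum. In the gas phase the calculation gives 18.1 kcal/mol for the 3-methoxyphenyl member and 16.4 kcal/mol for the 2-chlorophenyl member; the 2-chlorophenyl member's is the lower by 1.7 kcal/mol. In a conductor-like polarizable continuum model of acetonitrile one finds a barrier of 18.5 kcal/mol for the 3-methoxyphenyl member and of 17.3 kcal/mol for the 2-chlorophenyl member, a gap of 1.2 kcal/mol with the 2-chlorophenyl member as the lower. From the gas phase to the conductor-like model of acetonitrile the 3-methoxyphenyl member's barrier moves by +0.4 kcal/mol and the 2-chlorophenyl member's by +0.9 kcal/mol: the gap (the 2-chlorophenyl member's barrier less the 3-methoxyphenyl member's) goes from -1.7 kcal/mol to -1.2 kcal/mol and so moves by 0.5 kcal/mol. Taking the counted pairs of the class together, 87 pairs of 71 reactions, a barrier's move has a median size of 0.9 kcal/mol, a gap's move one of 0.3 kcal/mol, and eight of ten gaps move by no more than 0.6 kcal/mol; of the 39 pairs with a called gap in the gas phase the order is the same in the conductor-like model of acetonitrile for 28, the other way round for none and too close to call for 11; this pair is among those counted. As for a further pair of this class, carry the gap over from the gas phase to the conductor-like model of acetonitrile unchanged and allow 0.6 kcal/mol, which covers eight cases of ten; the barriers themselves move at least twice as far: 0.9 kcal/mol in the median against 0.3 kcal/mol; these numbers are on the change of medium alone, not on how true the continuum model is. This pair's own move of the gap, 0.5 kcal/mol, lies within the 0.6 kcal/mol that covers eight cases of ten; the order of the two holds, with the 2-chlorophenyl member the lower in the gas phase as in the conductor-like model of acetonitrile.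

How often such an estimate holds was counted on some computed cases of the class; for further cases it may hold less often.

The def2-SVP basis is too small for the bonds of oxidised sulfur. Outside that comparison, on the same geometries, the more reliable ωB97M-V/def2-TZVP gives gas-phase barriers of 30.5 kcal/mol for the 3-methoxyphenyl member and 28.3 kcal/mol for the 2-chlorophenyl member.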